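Student: How close can one get to the barrier and the saddle-point geometry of this alkyl shift with only the drawn structures to go on?

Take what the forecaster could see, and what was hidden. It had the reactant `[H]/[N:8]=[N+:2](/[CH-:1]C)[CH:7](C)C`, the product `[H]/[N:8]=[N:2]/[CH:1](C)[CH:7](C)C`, the list of bonds that change, and the method and medium. It had no number of the calculation.

The drawings say this much. In the reactant, N2 bears a formal positive charge and C1 a formal negative charge. N2 is bonded to C1, to the isopropyl carbon C7 and, by a double bond, to N8. In the product no formal charges remain, and C7 is bonded to C1. Between the two pictures C1-C7 forms and C7-N2 breaks. The three reacting atoms C1, N2 and C7 make a ring of three atoms at the transition state.

Now the reasoning. The forecaster reasoned that the loss of the formal charges should make the step strongly downhill. It reasoned that C7 would be held only weakly by both partners in a bridged arrangement, so that the shift should not be cheap. The forecaster thought that the secondary carbon would be a willing migrating group, and that the methyl group on the carbanion carbon would help as well. The forecaster argued that both effects should keep the barrier from being greater still. The forecaster concluded that a product so much below the reactant should give an early transition state. It therefore expected the breaking bond to be stretched but still intact, and it expected the new bond to be still long.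

Then the calculation, beginning with geometry. The saddle point shows lengths of 2.37 Å for C1-C7 and 2.10 Å for C7-N2 at the transition state. To judge how far each bond has changed, one convention is needed: bond orders are Wiberg bond orders in the IAO basis and charges are IAO charges, at B3LYP-D3(BJ)/def2-SVP on the data set's geometries. The calculation gives a bond order of 0.31 for C1-C7 at the transition state and a bond order of 0.34 for C7-N2. On how far each has come: C1-C7 stands at 32% of its change in bond order, and C7-N2 stands at 64% of its change in bond order. As a mean, on average the two forming and breaking bonds stand at 48% of their change in bond order.

For the energies a convention comes in too: what follows is electronic energy at B3LYP-D3/TZVP in the gas phase wherever nothing else is named, with each barrier counted from the reactant as the data set optimised it on its own. The energies are the RGD1 data set's own, at B3LYP-D3/TZVP; the set assigned the saddle point to this reaction with a trained classifier and reports no path followed from it at a DFT level; bond orders and charges are ours, at B3LYP-D3(BJ)/def2-SVP on the data set's geometries. The calculation gives a barrier of 45.9 kcal/mol in electronic energy at B3LYP-D3/TZVP in the gas phase (above the reactant as the data set optimised it on its own). For the balance between the two sides it gives a reaction energy of -15.2 kcal/mol in electronic energy at B3LYP-D3/TZVP in the gas phase (between the molecules of the two sides, each as the data set optimised it on its own). The way back has a reverse barrier of 61.1 kcal/mol in electronic energy at B3LYP-D3/TZVP in the gas phase (above the product as the data set optimised it on its own).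

Now the verdicts, item by item. On the new bond, the blind forecast of 2.25 Å for C1-C7 at the transition state came out 0.12 Å too short, which counts as a hit. On the breaking bond, the forecast of 2.00 Å for C7-N2 came out 0.10 Å too short, which counts as a hit. On the look of the saddle point, the blind forecast that the transition state would be early does not hold: the saddle point is central. On the height of the climb, the blind forecast of 26.0 kcal/mol for the barrier in electronic energy at B3LYP-D3/TZVP in the gas phase (above the reactant as the data set optimised it on its own) came out 19.9 kcal/mol too low.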